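`CO[C:2]([CH:1]=[CH2:9])=[CH2:8].CC(=O)[C:6]#[C:4]C(F)(F)F`

The ring in which the bonds change holds six atoms at the saddle point, C9, C1, C2, C8, C6 and C4, taken from the two molecules of `CO[C:2]([CH:1]=[CH2:9])=[CH2:8].CC(=O)[C:6]#[C:4]C(F)(F)F>>CO[C:2]1=[CH:1][CH2:9][C:4](C(F)(F)F)=[C:6](C(C)=O)[CH2:8]1`. As drawn, from left to right, this step is a Diels-Alder reaction with an alkyne as the dienophile. Turning an acyl group about its bond to the alkyne carbon can give more than one saddle point, and only one of them is given here, so its barrier is not shown to be the lowest; in a check of twelve reactions of ester and ketone alkynes (b3lyp-d3bj with def2-svp, three starts each, one group turned) two or three were found, the next about as high as the lowest on ten. The diene `[CH2:9]=[CH:1][C:2](=[CH2:8])OC` is a chain of four carbons, C8, C2, C1 and C9, with the double bonds C2-C8 and C9-C1 joined by the single bond C1-C2. Both ends of that chain are methylene carbons: C8 and C9 each carry two hydrogens. C1 carries one hydrogen, and C2 carries a methoxy group through its oxygen. The dienophile `CC(=O)[C:6]#[C:4]C(F)(F)F` has its triple bond between C4 and C6, and each of these two carbons bears one substituent. C4 bears a trifluoromethyl group; C6 bears an acetyl group through the carbonyl carbon. As drawn, C8, the methylene end beside the methoxy-bearing carbon, bonds to the acetyl-bearing C6, and C9, the methylene end beside C1, bonds to the trifluoromethyl-bearing C4. Two carbon-carbon single bonds form, C9-C4 and C8-C6. C2-C8 drops to a single bond, C9-C1 drops to a single bond, C1-C2 rises to a double bond, and C4-C6 drops to a double bond. The product `CO[C:2]1=[CH:1][CH2:9][C:4](C(F)(F)F)=[C:6](C(C)=O)[CH2:8]1` is a six-membered carbocycle with two ring double bonds, and its methylene carbons, C8 and C9, now stand in that ring between the double bonds. Measured from the separated molecules, the two barriers share one level, B3LYP-D3(BJ)/def2-SVP, which also gave geometries and harmonic frequencies; each gas counts as ideal, 1 atm, 298.15 K; in this class two molecules meet at the saddle point. A Gibbs free energy of activation adds to the electronic barrier the changes in zero-point energy, thermal enthalpy and, times minus the temperature, entropy. A barrier of 21.9 kcal/mol in free energy stands beside this step's electronic barrier of 6.8 kcal/mol: the correction is +15.1 kcal/mol. +14.5 kcal/mol is the entropy term by itself: where two molecules moved and turned freely, one unit does so at the saddle point, and the rest has become vibration. The class is counted over 377 steps: their median correction is +13.5 kcal/mol, and four in five of them fall between +11.9 kcal/mol and +15.3 kcal/mol; the step told here lies inside that range. For a further step of the class: its electronic barrier plus 13.5 kcal/mol, margin 1.8 kcal/mol: enough in at least four of five counted steps. On this step the rule predicts 20.3 kcal/mol, the calculation finds 21.9 kcal/mol, 1.6 kcal/mol away, inside the margin. This step's electronic barrier is better taken from ωB97M-V/def2-TZVP, which on the same geometries gives 14.3 kcal/mol.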